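`O=[C:8]=[CH:5]Cl.CO[C:1](OC)=[CH2:9]`

The question: when chloroketene meets the dimethoxy alkene, which bonds change, which ring results, and how high is the barrier of that step?

The ketene carbon C8 carries the oxygen and is doubly bonded to C5, and C5 bears one chlorine and one hydrogen. In the alkene, C1 bears two methoxy groups and is doubly bonded to C9, a methylene end with two hydrogens and no other group. The reaction as drawn is `O=[C:8]=[CH:5]Cl.CO[C:1](OC)=[CH2:9]>>CO[C:1]1(OC)[C:8](=O)[C@H:5](Cl)[CH2:9]1`.

Reading the two sides against each other gives the connectivity. On the product side C5 is bonded to C9, and C8 is bonded to C1: the methylene end is joined to the carbon bearing chlorine, and the carbon bearing the two methoxy groups is joined to the carbon that holds the oxygen. Two new carbon-carbon bonds form in this step. No hydrogen moves and no atom leaves, and every atom of both reactants stands in the product. The product is a cyclobutanone, a ring of four carbons. Round that ring C1 is joined to C8, C8 to C5, C5 to C9, and C9 to C1. The oxygen stays on C8 as a ketone, and both methoxy groups stay on C1. C5 carries four different substituents, namely hydrogen, chlorine, C8 and C9, and it is the one stereocentre drawn. That leaves the barrier.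

No structure was relaxed in a solvent: each number there rests on single points at the gas-phase geometries and is set against the gas phase; energies are electronic, at B3LYP-D3(BJ)/def2-SVP, the barrier counted from the complex of the two partners; 0.5 kcal/mol or less counts as about the same. The calculation gives this step a barrier of 27.6 kcal/mol in the gas phase. The conductor-like model lowers the barrier by 3.8 kcal/mol in acetonitrile and lowers it by 2.0 kcal/mol in toluene. The chlorine on C5 stays in place through the step. SMD lowers the barrier by 3.9 kcal/mol in acetonitrile and lowers it by 1.9 kcal/mol in toluene. For each solvent the two continuum models, the conductor-like one and SMD, give barriers within 0.5 kcal/mol of each other. Charges are IAO charges. The labelled atoms are C1, which bears the two methoxy groups, C9, the methylene end of the alkene, C8, the ketene carbon bearing the oxygen, and C5, the carbon bearing the chlorine; at them C5-C9 forms, C8-C1 forms, C5-C8 drops to a single bond and C1-C9 drops to a single bond. At the transition state the labelled atoms bear 0.52 e less charge, signs aside, than at the reactant end of the path. In every 100 steps computed alike whose labelled atoms bear over 0.10 e less charge, signs aside, at the transition state, acetonitrile in the conductor-like model lowers the barrier in 31, raises it in 33 and leaves it about the same in 36: this step belongs to the 31 with the lower barrier; in SMD acetonitrile lowers this step's barrier.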